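`[CH:9]#[N+:2][CH2-:1].C[Se][CH:4]=[CH2:6]>>C[Se][C@H:4]1[CH:9]=[N:2][CH2:1][CH2:6]1`

`[CH:9]#[N+:2][CH2-:1].N#CC[CH:4]=[CH2:6]>>N#CC[C@H:4]1[CH:9]=[N:2][CH2:1][CH2:6]1`

Each of the two reactions drawn here, read from left to right, is a 1,3-dipolar cycloaddition of a nitrile ylide to an alkene.

The one change between the two structures is the group on C4: a methylseleno group in the methylseleno member, a cyanomethyl group in the cyanomethyl member. Everything else is shared. In both members the nitrile ylide has C9 at its carbon end, triple-bonded to the positively charged N2, which carries the negatively charged methylene C1. The partner is a terminal alkene, with C4 as its substituted carbon and C6 as its methylene end. C9-C4 forms and C1-C6 forms, and C4-C6 drops to a single bond. The changed group sits right on C4, an atom that gains a bond, through selenium in the methylseleno member and through a methylene carbon bearing the cyano group in the cyanomethyl member. Each product is a five-membered ring holding one carbon-nitrogen double bond, with the group on a ring carbon next to the carbon of that double bond.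

Gaps of 1.0 kcal/mol or less are left uncalled; every barrier below is an electronic energy in the gas phase; the geometries come from B3LYP-D3(BJ)/def2-SVP for both levels; either member's barrier starts from the separated molecules.

At B3LYP/def2-SVP one finds a barrier of 10.4 kcal/mol for the methylseleno member and of 9.1 kcal/mol for the cyanomethyl member; the cyanomethyl member's is the lower by 1.3 kcal/mol.

At B3LYP-D3(BJ)/def2-SVP the calculation gives 4.6 kcal/mol for the methylseleno member and 2.4 kcal/mol for the cyanomethyl member: the cyanomethyl member has the lower barrier, by 2.2 kcal/mol.

Going from B3LYP/def2-SVP to B3LYP-D3(BJ)/def2-SVP, the barrier of the methylseleno member moves by -5.8 kcal/mol, that of the cyanomethyl member by -6.7 kcal/mol; taken as the cyanomethyl member's barrier less the methylseleno member's, the gap is -1.3 kcal/mol at B3LYP/def2-SVP and -2.2 kcal/mol at B3LYP-D3(BJ)/def2-SVP, a move of 0.9 kcal/mol.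

Taking the counted pairs of the class together, 84 pairs of 96 reactions, a gap moves by 0.5 kcal/mol in the median where a barrier moves by 6.9 kcal/mol (sizes alone), and by 1.0 kcal/mol or less in eight pairs of ten; of the 57 pairs whose gap is called at B3LYP/def2-SVP, the order at B3LYP-D3(BJ)/def2-SVP is the same in 50, the reverse in none and too close to call in 7; this pair is one of those counted.

If a further pair of this class is in question, what the gap is at B3LYP/def2-SVP serves as the estimate at B3LYP-D3(BJ)/def2-SVP, and eight of ten stay within 1.0 kcal/mol of that; against a gap's 0.5 kcal/mol, a barrier's own median move is 6.9 kcal/mol: twice as much or more; how true either level is lies outside these numbers.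

Worked on this pair: a move of 0.9 kcal/mol, within the allowance of 1.0 kcal/mol; the cyanomethyl member has the lower barrier at B3LYP/def2-SVP and at B3LYP-D3(BJ)/def2-SVP alike: the order holds.

How often such an estimate holds was counted on some computed cases of the class; for further cases it may hold less often.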